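`c1ccc([N+:8](=[CH2:7])[O-:1])cc1.O=[N+]([O-])[CH:5]=[CH2:9]>>O=[N+]([O-])[C@H:5]1[CH2:7][N:8](c2ccccc2)[O:1][CH2:9]1`

`c1ccc([N+:8](=[CH2:7])[O-:1])cc1.O=C[CH:5]=[CH2:9]>>O=C[C@H:5]1[CH2:7][N:8](c2ccccc2)[O:1][CH2:9]1`

The pair shown is made of two reactions of a single class: from left to right as drawn, a 1,3-dipolar cycloaddition of a nitrone to an alkene each time.

The single change between the two drawings is the group on C5: a nitro group in the nitro member, a formyl group in the formyl member. The left-hand side of each reaction holds two separate molecules. One is the same nitrone in both members: the methylene carbon C7 is double-bonded to N8, and N8 carries a phenyl ring and O1, with a positive formal charge on N8 and a negative one on O1. The other is an alkene with a double bond between C5 and C9, in which C9 is a methylene end. The right-hand side of each reaction holds one molecule, a five-membered ring of C5, C7, N8, O1 and C9. In both members two bonds form, C7-C5 and O1-C9. No pair of atoms loses its bond altogether: C7-N8 drops to a single bond, C5-C9 drops to a single bond, and the formal charges on N8 and O1 are gone. The changed group stands directly on C5 on each side, an atom whose bonds change: on the left it is attached to a carbon of the alkene, on the right to the ring carbon that bears the new bond to C7.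

Neither the kind of energy nor the level changes: each number is an electronic reaction energy at B3LYP-D3(BJ)/def2-SVP; a difference of 1.0 kcal/mol or less is too close to call; above that, the lower reaction energy is the more negative or less positive one; either member's reaction energy is a difference between the separate, relaxed molecules of the two sides: right-hand side less left-hand side; reactants and products keep their gas-phase structures, and the solvent model is applied to these in a single-point calculation. In the gas phase, -37.2 kcal/mol is computed as the reaction energy of the nitro member, -32.6 kcal/mol as that of the formyl member: the nitro member is lower in reaction energy by 4.6 kcal/mol. For the reaction energy in a conductor-like polarizable continuum model of toluene the calculation returns -35.6 kcal/mol for the nitro member and -31.1 kcal/mol for the formyl member: a difference of 4.5 kcal/mol, and the nitro member lies lower. Run the formyl member's reaction forwards and the nitro member's backwards, on paper: the energy of that exchange is the formyl member's reaction energy less the nitro member's. The step from the gas phase to the conductor-like model of toluene changes the reaction energy of the nitro member by +1.6 kcal/mol and that of the formyl member by +1.5 kcal/mol; that takes the difference from +4.6 kcal/mol to +4.5 kcal/mol: a change of 0.1 kcal/mol. From 353 reactions of this class 286 pairs were formed and counted: one reaction energy shifts by 2.1 kcal/mol and a pair's difference by 0.4 kcal/mol (median sizes); in eight pairs out of ten the difference changes by 0.7 kcal/mol at most; a lower member can be named in the gas phase in 195 pairs: in the conductor-like model of toluene the same member is lower in 176, the other in none, and the call is too close in 19; that count includes this pair. On a further pair from this class, no correction is applied: the difference in the gas phase is taken over in the conductor-like model of toluene, and eight times out of ten that misses by 0.7 kcal/mol or less; of the 195 ranked pairs the ranking survives in 176; one reaction energy alone shifts by 2.1 kcal/mol in the median, at least double the 0.4 kcal/mol of a difference; what is measured is the change of medium, not the error of the continuum model. This pair: a change of 0.1 kcal/mol in the difference, within the 0.7 kcal/mol that covers eight pairs in ten; the nitro member stays the lower member, in the gas phase and in the conductor-like model of toluene.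

How often such an estimate holds was counted on some computed cases of the class; for further cases it may hold less often.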